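The question: what barrier and what reaction energy does this step have at each level of theory, when every level is applied to the same optimised structures?

The step as drawn is `[CH:6]#[N+:3][NH-:5].C/[CH:8]=[CH:9]/C1CCC1>>C[C@H:8]1[CH:6]=[N:3][NH:5][C@@H:9]1C1CCC1`. On the left, C6 carries one hydrogen and is triply bonded to N3, the atom with the formal positive charge. Next to N3 stands N5, which carries one hydrogen and the formal negative charge. In the other molecule, C8 carries a methyl group and C9 a cyclobutyl group, and these two groups lie trans across the C8-C9 double bond. Two bonds form, C6-C8 and N5-C9, and C8-C9 drops to a single bond. The product has a five-membered ring, with a double bond between C6 and N3 and with the methyl and cyclobutyl groups still on C8 and C9.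

As drawn, from left to right, this step is a 1,3-dipolar cycloaddition of a nitrile imine to an alkene.

The saddle point and the minima on both sides were optimised at B3LYP-D3(BJ)/def2-SVP. At the saddle point the reacting atoms form a ring of five atoms. Every other level is a single point on those geometries. How high is the barrier at the geometry's own level, and what reaction energy goes with it? The level is B3LYP-D3(BJ)/def2-SVP in the gas phase, the energies are given in electronic energy and a barrier is counted from the separated molecules, unless something else is named. The calculation gives a 5.6 kcal/mol barrier above the separated molecules, in electronic energy at B3LYP-D3(BJ)/def2-SVP in the gas phase. For the step as a whole there is a reaction energy that comes to -62.5 kcal/mol between the separate, relaxed molecules of the two sides, in electronic energy at B3LYP-D3(BJ)/def2-SVP in the gas phase.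

What do the other levels give for the same structures, and how far does each barrier lie from that reference? Take first B3LYP/def2-SVP, which has the same basis set as the geometry's own level. Here the step has a 12.3 kcal/mol barrier above the separated molecules, in electronic energy at B3LYP/def2-SVP//B3LYP-D3(BJ)/def2-SVP in the gas phase. With B3LYP-D3(BJ)/def2-SVP as the reference, B3LYP/def2-SVP//B3LYP-D3(BJ)/def2-SVP gives a barrier, counted from the separated molecules, that is 6.7 kcal/mol higher, in electronic energy in the gas phase. The same level yields a reaction energy that comes to -55.8 kcal/mol between the separate, relaxed molecules of the two sides, in electronic energy at B3LYP/def2-SVP//B3LYP-D3(BJ)/def2-SVP in the gas phase.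

Two levels remain, and they share one basis set. The first of the two brings a 7.3 kcal/mol barrier above the separated molecules, in electronic energy at PBE0-D3(BJ)/def2-TZVP//B3LYP-D3(BJ)/def2-SVP in the gas phase. With B3LYP-D3(BJ)/def2-SVP as the reference, PBE0-D3(BJ)/def2-TZVP//B3LYP-D3(BJ)/def2-SVP gives a barrier, counted from the separated molecules, that is 1.7 kcal/mol higher, in electronic energy in the gas phase. Its figure for the whole step is a reaction energy that comes to -67.0 kcal/mol between the separate, relaxed molecules of the two sides, in electronic energy at PBE0-D3(BJ)/def2-TZVP//B3LYP-D3(BJ)/def2-SVP in the gas phase.

The second of the two brings a 9.1 kcal/mol barrier above the separated molecules, in electronic energy at ωB97M-V/def2-TZVP//B3LYP-D3(BJ)/def2-SVP in the gas phase. With B3LYP-D3(BJ)/def2-SVP as the reference, ωB97M-V/def2-TZVP//B3LYP-D3(BJ)/def2-SVP gives a barrier, counted from the separated molecules, that is 3.5 kcal/mol higher, in electronic energy in the gas phase. For the whole step, the computed figure is a reaction energy that comes to -68.0 kcal/mol between the separate, relaxed molecules of the two sides, in electronic energy at ωB97M-V/def2-TZVP//B3LYP-D3(BJ)/def2-SVP in the gas phase.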